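In `CC[C:6]1=[CH:8][CH2:5][S:7](=O)(=O)[CH2:10][CH:4]=[C:1]1C>>CC/[C:6]([CH:8]=[CH2:5])=[C:1](\C)[CH:4]=[CH2:10].O=[S:7]=O`, two bonds have to be broken, C5-S7 and C10-S7, and no two atoms that stand apart on the left are joined on the right. The step drawn here, read from left to right, is a cheletropic loss of sulfur dioxide from a 2,7-dihydrothiepine 1,1-dioxide to a hexa-1,3,5-triene whose middle double bond is cis along the chain. In the triene that forms, the chain runs cis through the middle double bond, so the two other groups on that bond, one of them a methyl group, stand cis to each other; whether the bond is labelled E or Z depends only on the priority ranks of its groups. The left side is one molecule, `CC[C:6]1=[CH:8][CH2:5][S:7](=O)(=O)[CH2:10][CH:4]=[C:1]1C`, a seven-membered ring of six carbon atoms and one sulfur atom, S7. In ring sequence the atoms are S7, C5, C8, C6, C1, C4 and C10. S7 carries two doubly bonded oxygen atoms. C5 and C10 are methylene carbons, each bonded to S7 and to a ring carbon, C5 to C8 and C10 to C4. C8 and C4 each bear one hydrogen atom. C6 bears an ethyl group and C1 a methyl group, and neither of these two carbons bears hydrogen. The right side is two molecules. One is `[CH2:10]=[CH:4]/[C:1](C)=[C:6](\[CH:8]=[CH2:5])CC`, an open chain of six carbon atoms in the sequence C5, C8, C6, C1, C4, C10, with methylene ends at C5 and C10. The other is `O=[S:7]=O`, sulfur dioxide, which holds S7 and the two oxygen atoms. In the carbon chain, C5-C8 rises to a double bond, C6-C1 rises to a double bond and C4-C10 rises to a double bond. C8-C6 drops to a single bond and C1-C4 drops to a single bond. A reaction energy is the difference between the separate, relaxed molecules of the two sides; electronic energies in the gas phase are used throughout; the geometries come from B3LYP-D3(BJ)/def2-SVP and stay the same at both levels. From B3LYP-D3(BJ)/def2-SVP to ωB97M-V/def2-TZVP this step's reaction energy goes from 17.1 kcal/mol to 25.8 kcal/mol: a shift of +8.7 kcal/mol. Over 137 counted steps of this class, the median shift is +7.2 kcal/mol, with eight of ten between +5.3 kcal/mol and +8.6 kcal/mol; this step, one of those counted, lies over that span. For a further step in this class, the class's rule gives that step's reaction energy at ωB97M-V/def2-TZVP as the one at B3LYP-D3(BJ)/def2-SVP plus 7.2 kcal/mol, usually to within 1.9 kcal/mol (how far that span reaches from its median); the margin is on the shift between the two levels alone, not on how accurate either level is. Applied to this step, the rule turns 17.1 kcal/mol into 24.3 kcal/mol (plus 7.2 kcal/mol); at ωB97M-V/def2-TZVP the calculation gives 25.8 kcal/mol; the two values lie 1.5 kcal/mol apart, inside the margin; since the margin is the span's longer side, a step beyond the end nearer the median can still lie inside it.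

How often such an estimate holds was counted on some computed cases of the class; for further cases it may hold less often.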